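Bonds to make and break, labels as drawn in `C[C:5](C)=[S+:4][O-:9].CC(=O)c1ccc([C:7]#[CH:6])cc1>>CC(=O)c1ccc([C:7]2=[CH:6][C:5](C)(C)[S:4][O:9]2)cc1`: C5-C6 and O9-C7 form, none breaks outright.

The step drawn here, read from left to right, is a 1,3-dipolar cycloaddition of a sulfine (a thiocarbonyl oxide) to an alkyne.

Left side, the sulfine: a chain of three atoms, C5, S4 and O9. C5 carries two methyl groups and is double-bonded to S4. S4 has a formal positive charge, O9 a formal negative charge. Left side, the alkyne: a benzene ring with two substituents para to each other, an acetyl group and an ethynyl group. C7 is the alkyne carbon attached to the benzene ring, and C6 is the end carbon, carrying one hydrogen.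

Right side: one neutral molecule, with the acetyl-bearing benzene ring attached to a ring of five atoms, O9, S4, C5, C6 and C7. O9-C7 joins the oxygen to the carbon bearing the benzene ring. C5-C6 joins the dimethyl carbon to the carbon bearing the hydrogen. C5-S4 drops to a single bond. C6-C7 is drawn as a triple bond on the left and as a double bond on the right, where it is part of the new ring. S4 carries no formal charge on the right and has single bonds to C5 and O9. O9 also carries no formal charge there and has single bonds to S4 and C7. C5 has four single bonds on the right: to its two methyl groups, to S4 and to C6.

One set of geometries, optimised at B3LYP-D3(BJ)/def2-SVP, serves both levels; reaction energies are differences between the separate, relaxed molecules of the two sides; the energies are electronic, in the gas phase. This step's reaction energy is -52.9 kcal/mol at B3LYP/def2-SVP and -60.1 kcal/mol at B3LYP-D3(BJ)/def2-SVP; that is a shift of -7.2 kcal/mol. For this class (679 counted steps), shifts run from -10.6 kcal/mol to -6.5 kcal/mol in eight cases of ten, with a median of -8.7 kcal/mol; among those counted, this step lies inside that span. With a further step of this class in hand, take 8.7 kcal/mol off the value at B3LYP/def2-SVP, and the result estimates its reaction energy at B3LYP-D3(BJ)/def2-SVP, give or take 2.2 kcal/mol, that span's farthest reach from its median; what the margin covers is the shift's spread among the counted steps, not the error of either level. For this step the rule yields -52.9 kcal/mol less 8.7 kcal/mol, that is -61.6 kcal/mol; the calculation at B3LYP-D3(BJ)/def2-SVP has -60.1 kcal/mol; the difference, 1.5 kcal/mol, is inside the margin. The def2-SVP basis is too small for the bonds of oxidised sulfur. On the same geometries the more reliable ωB97M-V/def2-TZVP gives this step a reaction energy of -48.9 kcal/mol.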